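In `CC(C)/[CH:5]=[S+:3]/[O-:1].C[C:9]#[C:8]c1cccnc1>>CC(C)[C@H:5]1[S:3][O:1][C:9](C)=[C:8]1c1cccnc1` two bonds have to be made and two drawn multiple bonds have to lose order. C5-C8 forms and O1-C9 forms. C5-S3 drops to a single bond. C8-C9, a triple bond as drawn, ends as a double bond. S3-O1 is drawn as a single bond on both sides of the arrow.

What does each reactant bring to these bonds? In `CC(C)/[CH:5]=[S+:3]/[O-:1]`, C5 carries one hydrogen and an isopropyl group and is doubly bonded to S3. S3 bears a formal positive charge and O1, joined to it, bears a formal negative charge. In `C[C:9]#[C:8]c1cccnc1`, C9 carries a methyl group and C8 carries a pyridine ring, attached through the ring carbon meta to the nitrogen. That nitrogen is outside the set of atoms whose bonds change.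

Which end meets which? The labels settle this. C5 bonds to C8, the alkyne carbon that carries the pyridine ring, and O1 bonds to C9, the alkyne carbon that carries the methyl group. The chain of O1, S3 and C5 thus spans the two carbons of the triple bond.

What stands at the end? The product `C[C:9]1=[C:8](c2cccnc2)[C@@H:5](C(C)C)[S:3][O:1]1` is a ring of five atoms, and going round it one meets C5, S3, O1, C9 and C8. S3 now has two single bonds within the ring, one to C5 and one to O1. The double bond between C8 and C9 lies inside the ring, with the pyridine ring on C8 and the methyl group on C9. C5 is a stereocentre that holds its hydrogen and its isopropyl group. The product as drawn bears no formal charges.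

How many steps lie between these structures? C5-C8 and O1-C9 arise in the same step, and at its transition state the reacting atoms form a ring of five atoms.

How high is this saddle point?

Energies are electronic, at B3LYP-D3(BJ)/def2-SVP; the barrier is counted from the complex of the two partners; each number in a solvent rests on single points at the gas-phase geometries and is set against the gas phase; 0.5 kcal/mol or less counts as about the same.

The calculation gives the step a barrier of 19.8 kcal/mol in the gas phase.

For acetonitrile, the conductor-like model raises the barrier by 1.1 kcal/mol; SMD raises it by 1.0 kcal/mol.

For toluene, the conductor-like model raises the barrier by 0.6 kcal/mol; SMD raises it by 0.5 kcal/mol: the second counts as about the same as in the gas phase.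

Between the two solvents in the conductor-like model the barrier differs by 0.5 kcal/mol, which counts as about the same.

Charges are IAO charges.

The labelled atoms are O1, S3 and C5 of `CC(C)/[CH:5]=[S+:3]/[O-:1]` and C8 and C9 of `C[C:9]#[C:8]c1cccnc1`; at them C5-C8 and O1-C9 form, C5-S3 drops to a single bond, and C8-C9 goes from a triple to a double bond.

Signs aside, the labelled atoms bear 0.31 e less charge at the transition state than at the reactant end of the path.

In every 100 steps computed alike whose labelled atoms bear over 0.10 e less charge, signs aside, at the transition state, acetonitrile in the conductor-like model lowers the barrier in 31, raises it in 33 and leaves it about the same in 36: this step belongs to the 33 with the higher barrier; in SMD acetonitrile raises this step's barrier. Oxidised sulfur needs a larger basis than def2-SVP. On the same geometries the more reliable ωB97M-V/def2-TZVP gives this step a gas-phase barrier of 27.6 kcal/mol.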